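Question: how high is the barrier of the step `O/[CH:1]=[N:4]/[CH3:3].N/[CH:8]=[CH:9]\N>>N[CH:8]([CH2:9]N)[CH:1](O)[N:4]=[CH2:3]`, and how does the number differ among the levels applied to its saddle point?

At the saddle point the reacting atoms form a ring of six: C1, N4, C3, H3, C9 and C8. The ring can be read off the two molecules. In `O/[CH:1]=[N:4]/[CH3:3]` the methyl carbon C3 carries H3 and is bonded to N4, which is doubly bonded to C1, the carbon that bears the hydroxyl group. In `N/[CH:8]=[CH:9]\N` C8 and C9 share a double bond, and each carries an amino group. Two bonds form: C1-C8 forms between the two molecules, and H3-C9 forms at the other end of the alkene. One bond breaks: C3-H3 breaks. Within the ring C3-N4 rises to a double bond, C1-N4 drops to a single bond, and C9-C8 drops to a single bond. The product is `[CH2:3]=[N:4][CH:1](O)[CH:8](N)[CH2:9]N`, an open chain in which C1 keeps its hydroxyl group and N4 is now doubly bonded to a methylene end.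

The structures give the bonds that change and nothing on the energy. How high does the saddle point lie, and what does each of the other levels say? A convention comes before the numbers: what follows is electronic energy at B3LYP-D3(BJ)/def2-SVP in the gas phase wherever nothing else is named, with each barrier counted from the separated molecules. The optimisation of the saddle point and of the minima yields a 33.1 kcal/mol barrier in electronic energy above the separated molecules at B3LYP-D3(BJ)/def2-SVP in the gas phase. The next level keeps the basis set, and a single point there yields a 40.2 kcal/mol barrier in electronic energy above the separated molecules at B3LYP/def2-SVP//B3LYP-D3(BJ)/def2-SVP in the gas phase. As for the shift, in electronic energy in the gas phase, the change from B3LYP-D3(BJ)/def2-SVP to B3LYP/def2-SVP//B3LYP-D3(BJ)/def2-SVP raises the barrier, counted from the separated molecules, by 7.0 kcal/mol. The remaining level has another name in both of its parts, and its single point gives a 41.7 kcal/mol barrier in electronic energy above the separated molecules at ωB97M-V/def2-TZVP//B3LYP-D3(BJ)/def2-SVP in the gas phase. Here, in electronic energy in the gas phase, the change from B3LYP-D3(BJ)/def2-SVP to ωB97M-V/def2-TZVP//B3LYP-D3(BJ)/def2-SVP raises the barrier, counted from the separated molecules, by 8.5 kcal/mol.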